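`Cl[C:7]([CH:8]=[CH2:9])=[CH2:6].COC(=O)[C:2](CO)=[CH2:4]`

Six carbon atoms carry every change of bonding in this cycloaddition, and at the saddle point they form a ring of six atoms: C2, C4, C9, C8, C7 and C6. Four of them belong to the diene `Cl[C:7]([CH:8]=[CH2:9])=[CH2:6]`, whose chlorine sits on C7. The other two are the alkene carbons of `COC(=O)[C:2](CO)=[CH2:4]`, in which C2 bears both the ester group and the hydroxymethyl group while C4 is an unsubstituted methylene end. The whole step is `Cl[C:7]([CH:8]=[CH2:9])=[CH2:6].COC(=O)[C:2](CO)=[CH2:4]>>COC(=O)[C@:2]1(CO)[CH2:6][C:7](Cl)=[CH:8][CH2:9][CH2:4]1`.

Reading the drawn structures forward, C9-C4 forms and C6-C2 forms. C9-C8, C7-C6 and C4-C2 each drop to a single bond, and C8-C7 rises to a double bond. The product `COC(=O)[C@@:2]1(CO)[CH2:4][CH2:9][CH:8]=[C:7](Cl)[CH2:6]1` is a cyclohexene with the chlorine on its double bond and a quaternary carbon at C2. The diene reacts in its s-cis form, and the transition state treated here is the exo one.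

The saddle point and the minima on both sides were optimised at B3LYP-D3(BJ)/def2-SVP in the gas phase. Every other level enters as a single point on those structures. What is open is a matter of numbers. How high is the barrier at the level that gave the geometries? What do the two other levels assign to the same saddle point and the same minima? By how much does each of them differ from the geometry's own level?

On the convention for the energies, barriers are counted from the separated molecules; unless something else is named they are given in electronic energy, in the gas phase, at B3LYP-D3(BJ)/def2-SVP. The optimisation level yields a 10.0 kcal/mol barrier in electronic energy above the separated molecules at B3LYP-D3(BJ)/def2-SVP in the gas phase. Leaving the structures untouched, the next level in the series assigns a 21.2 kcal/mol barrier in electronic energy above the separated molecules at B3LYP/def2-SVP//B3LYP-D3(BJ)/def2-SVP in the gas phase. The third level returns a 14.6 kcal/mol barrier in electronic energy above the separated molecules at ωB97X-D/def2-SVP//B3LYP-D3(BJ)/def2-SVP in the gas phase.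

The reaction energies form a separate set. The calculation finds a reaction energy in electronic energy between the separate, relaxed molecules of the two sides at B3LYP-D3(BJ)/def2-SVP in the gas phase that comes to -48.4 kcal/mol. Beside it stands a reaction energy in electronic energy between the separate, relaxed molecules of the two sides at B3LYP/def2-SVP//B3LYP-D3(BJ)/def2-SVP in the gas phase that comes to -39.1 kcal/mol. The remaining entry is a reaction energy in electronic energy between the separate, relaxed molecules of the two sides at ωB97X-D/def2-SVP//B3LYP-D3(BJ)/def2-SVP in the gas phase that comes to -56.4 kcal/mol.

The differences in the barrier against the geometry's own level come next, in the same order of levels. Set against B3LYP-D3(BJ)/def2-SVP, B3LYP/def2-SVP//B3LYP-D3(BJ)/def2-SVP raises the barrier, counted from the separated molecules, by 11.2 kcal/mol, both in electronic energy in the gas phase. Set against B3LYP-D3(BJ)/def2-SVP, ωB97X-D/def2-SVP//B3LYP-D3(BJ)/def2-SVP raises the barrier, counted from the separated molecules, by 4.6 kcal/mol, both in electronic energy in the gas phase. Outside that comparison, ωB97M-V/def2-TZVP, which benchmarks usually find more accurate, gives this step a barrier of 18.3 kcal/mol and a reaction energy of -48.7 kcal/mol on the same geometries.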